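I begin with what the forecaster could see: the structures and the bonds that change. It could see no number of the calculation. I write the step down as drawn: `c1(C)c(C)nc2[n:6][n:2]c(-c3ccc(cc3)[N+]([O-])=O)nn2c1=O.c1cc(ccc1[CH2:4][Br:1])F>>c1c([N+]([O-])=O)ccc(-c2[n:2][n+:6](c3n(n2)c(=O)c(c(C)n3)C)[CH2:4]c2ccc(F)cc2)c1.[Br-:1]`. The drawing shows a halide displacement at carbon by the ring nitrogen of a pyridine-type ring. I read the drawing slowly. The substrate holds N6 next to N2 in a ring. The fluorobenzyl bromide holds Br1 on its methylene carbon, C4. N6-C4 forms. C4-Br1 breaks. Both partners are neutral on the left. On the right N6 bears a formal positive charge and bromide stands as an anion. I commit to that reading.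

Now the forecaster's reasoning. The forecaster reasoned that this separation of charge would be costly. It judged N6 a poor nucleophile. It reasoned that a neighbouring ring nitrogen, the ring carbonyl group and the nitrophenyl substituent would drain density from N6. It expected the benzylic carbon to help somewhat. The forecaster guessed a barrier above that of a simple pyridine-type nucleophile. The forecaster reasoned that bromide would have to leave a good distance before the charges could develop. It reasoned that a weak nucleophile and a benzylic centre should favour a cation-like transition state. It expected C4-Br1 to be strongly stretched at that transition state. It expected N6-C4 to be long there too, compared with the product.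

I turn to the calculation. Behind the coordinates and energies stands OrbMol v2, a neural network potential. Throughout, barriers start from the two partners' complex, in gas-phase electronic energy, except where stated.

What is the barrier? The reactants face a barrier of 45.7 kcal/mol. The blind forecast of 30.0 kcal/mol for the barrier turned out 15.7 kcal/mol too low. The path started from one initial conformer.

Now the saddle point itself. Around C4 I find an angle N6-C4-Br1 of 167° at the saddle. Wiberg bond orders and charges were taken from GFN2-xTB. For the two bonds at C4, I note an N6-C4 bond order of 0.70 in the transition state and a C4-Br1 bond order of 0.08.

Then the distances, one bond at a time. The new bond comes up now. I read N6-C4 measuring 1.49 Å at the end of the path. Beside that stands N6-C4 measuring 1.75 Å at the saddle. The guess of 2.05 Å for N6-C4 ended up 0.30 Å too long.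

I turn to the bond to bromine. I read C4-Br1 measuring 1.96 Å at the reactant end. Next to it I place C4-Br1 measuring 2.76 Å at the transition state. The forecast of 2.55 Å for C4-Br1 ended up 0.21 Å too short. The potential approximates ωB97M-V in def2-TZVPD.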